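Notes on this one, groups first. In `COB(OC)[C@@H:6]1[O:7][O:5][O:1][C@H:2]1C` the ring carbon C6 carries one hydrogen and a boron atom, and that boron bears two methoxy groups; the neighbouring ring carbon C2 carries one hydrogen and a methyl group. The whole step with its labels: `COB(OC)[C@@H:6]1[O:7][O:5][O:1][C@H:2]1C>>C/[CH:2]=[O+:1]\[O-:5].COB(OC)[CH:6]=[O:7]`. The step drawn here, read from left to right, is a cycloreversion of a primary ozonide to a carbonyl oxide and a carbonyl compound.

The reactant has a five-membered ring made of two carbons and three oxygens, and every ring bond is drawn single. It has no formal charges. Going round the ring, the atoms run C6, O7, O5, O1, C2 and back to C6. So the two carbons are bonded to each other, and the oxygens form an unbroken chain between them, with O5 in the middle, O7 on C6 and O1 on C2.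

Two ring bonds break: C2-C6 and O5-O7. No new connection between atoms forms anywhere in this step, and those two breaks are enough to open the ring and leave two separate molecules. O5 stays attached to O1, and the bond from C6 to boron stays intact.

On one side, C2-O1 rises to a double bond. C2 keeps its methyl group and its hydrogen, O5 is now the terminal oxygen, and as drawn O1 carries a formal positive charge and O5 a formal negative charge: this is `C/C=[O+]\[O-]`. On the other side, O7-C6 rises to a double bond, and C6 keeps its hydrogen and the boron with both methoxy groups: this is `COB(C=O)OC`, with no formal charges as drawn.

Counted from the reactant at its lowest located minimum; in this class one molecule passes through the saddle point; all at B3LYP-D3(BJ)/def2-SVP in the gas phase, the geometries and harmonic frequencies too. The energy that vibrations keep at absolute zero, the zero-point energy, differs between starting point and saddle point: that difference is added. In electronic energy 16.5 kcal/mol, with zero-point energy 14.7 kcal/mol: this reaction's correction comes to -1.8 kcal/mol. 32 reactions of the class are counted: their median correction is -2.0 kcal/mol, and four of five run from -2.3 kcal/mol to -1.8 kcal/mol. Among these reactions a correction of -2.0 kcal/mol brought the electronic barrier to the one with zero-point energy, within a margin of 0.3 kcal/mol, in at least four cases in five. 16.5 kcal/mol less 2.0 kcal/mol leaves 14.5 kcal/mol; computed: 14.7 kcal/mol; the gap, 0.2 kcal/mol, lies inside the margin.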